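The question: which bonds does the step `CC(=O)OC[C@:6]1([O:2]C)[N:9]=[N:1]1>>CC(=O)OC[C:6][O:2]C.[N:9]#[N:1]` break, what stands on each side of it, and what does the calculation make of it?

C6 of `C[O:2][C:6]1(COC(C)=O)[N:9]=[N:1]1` bears two groups outside its ring: a methoxy group, bound through O2, and an acetoxymethyl group, bound through its methylene carbon.

As drawn, from left to right, this step is a loss of dinitrogen from a diazirine to a carbene.

The ring of the reactant has three atoms, one carbon and two nitrogens, and the two nitrogens are joined by a double bond. N9 and N1 are those nitrogens, and neither carries a substituent. C6-N9 and C6-N1 are both gone on the product side, which holds two separate molecules. One is `[N:9]#[N:1]`, dinitrogen, made up of N9 and N1, with a triple bond drawn between them. The other is the carbene `C[O:2][C:6]COC(C)=O`, in which C6 has two neighbours, O2 and the methylene carbon. No pair of atoms that stood apart in the reactant is bonded on the product side. Neither side carries a formal charge.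

One set of geometries, optimised at B3LYP-D3(BJ)/def2-SVP, serves both levels; each reaction energy is taken between the separate, relaxed molecules of the two sides; the energies are electronic, in the gas phase.

The reaction energy of this step is 5.1 kcal/mol at B3LYP-D3(BJ)/def2-SVP, -3.0 kcal/mol at B3LYP-D3(BJ)/def2-TZVP; the shift is -8.1 kcal/mol; so the reaction energy changes sign with the level.

In this class, with 107 steps counted, the median shift is -7.9 kcal/mol and eight of ten fall between -8.5 kcal/mol and -7.2 kcal/mol; among those counted, this step lies inside that span.

For a further step in this class, the class's rule gives that step's reaction energy at B3LYP-D3(BJ)/def2-TZVP as the one at B3LYP-D3(BJ)/def2-SVP less 7.9 kcal/mol, allowing 0.7 kcal/mol, that span's farthest reach from its median; the margin is on the shift between the two levels alone, not on how accurate either level is.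

This step by the rule: 5.1 kcal/mol less 7.9 kcal/mol comes to -2.8 kcal/mol; the calculation at B3LYP-D3(BJ)/def2-TZVP has -3.0 kcal/mol; the two values lie 0.2 kcal/mol apart, inside the margin.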